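How large is the correction to the reaction energy of this step, and which way does it point?

Start with the groups at the reacting atoms, which can be read straight off the drawing: `Cl[C:8]([CH:3]=[CH2:7])=[CH2:4].C[N:6]=[O:1]>>C[N:6]1[CH2:4][C:8](Cl)=[CH:3][CH2:7][O:1]1`. The step drawn here, read from left to right, is a hetero-Diels-Alder reaction of a diene with a heterodienophile. In the diene `[CH2:7]=[CH:3][C:8](=[CH2:4])Cl`, a chlorine atom stands on C8, next to the methylene end C4; the other methylene end is C7, and its neighbour C3 bears hydrogen as its only substituent. The heterodienophile `C[N:6]=[O:1]` is a nitroso compound, with a methyl group on N6 and a double bond from N6 to O1. The product side holds one molecule, `C[N:6]1[CH2:4][C:8](Cl)=[CH:3][CH2:7][O:1]1`, a six-membered ring in which N6 and O1 are neighbours. Two bonds are new: C4-N6 joins the nitrogen to the methylene end beside the chlorine-bearing carbon, and C7-O1 joins the oxygen to the other methylene end. No bond is gone outright. C4-C8 drops to a single bond, C3-C7 drops to a single bond, and N6-O1 drops to a single bond, while C8-C3 rises to a double bond.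

Throughout this class two molecules become one; the two reaction energies told here are taken between the separate, relaxed molecules of the two sides, as the product side's energy less the reactant side's; energies, geometries and harmonic frequencies alike come from B3LYP-D3(BJ)/def2-SVP, gas phase. The electronic reaction energy of this step, -36.8 kcal/mol, becomes -31.1 kcal/mol with zero-point energy: the correction amounts to +5.7 kcal/mol. The correction is a change in zero-point energy, the energy that every vibration keeps even at absolute zero: two molecules end as one, so free motion has turned into further vibrations, and the product side holds more zero-point energy. Over 22,029 computed steps of every class in which two molecules become one (up to 28 non-hydrogen atoms), the median of the corrections is +4.5 kcal/mol and four in five fall between +3.4 kcal/mol and +5.6 kcal/mol; without a class to go by, the estimate is the electronic reaction energy plus 4.5 kcal/mol, give or take 1.1 kcal/mol. That margin comes from the classes counted, most of them cycloadditions, and holds less often outside them. In this one class 648 steps are counted: median correction +5.0 kcal/mol, four fifths of them between +3.4 kcal/mol and +5.7 kcal/mol; this step's own correction lies at the upper end of that range. The class's rule gives a further step's reaction energy with zero-point energy as its electronic reaction energy plus 5.0 kcal/mol, give or take 1.6 kcal/mol, that range's farthest reach from its median; what the margin covers is the correction's spread, not the error of a reaction energy. Worked on this step, the rule by the count of molecules gives -32.3 kcal/mol; computed: -31.1 kcal/mol; 1.2 kcal/mol apart, outside the count's margin of 1.1 kcal/mol. The class's rule yields -36.8 kcal/mol plus 5.0 kcal/mol, that is -31.8 kcal/mol, and leaves 0.7 kcal/mol to the computed -31.1 kcal/mol: inside the class's margin of 1.6 kcal/mol; of the two the class's rule lands nearer.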